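`Cl[C:5]#[N+:1][N-:4]c1ccccc1.C[C:8]#[C:3]C(F)F`

Chlorine sits on C5 and a phenyl ring on N4 in one molecule; a methyl group sits on C8 and a difluoromethyl group on C3 in the other: `Cl[C:5]#[N+:1][N-:4]c1ccccc1.C[C:8]#[C:3]C(F)F>>C[c:8]1[n:4](-c2ccccc2)[n:1][c:5](Cl)[c:3]1C(F)F`.

The step drawn here, read from left to right, is a 1,3-dipolar cycloaddition of a nitrile imine to an alkyne.

What does each molecule bring to the step? `Cl[C:5]#[N+:1][N-:4]c1ccccc1` has a chain of three reacting atoms, C5, N1 and N4. C5 is triple-bonded to N1, N1 is singly bonded to N4, and the formal charges stand as plus on N1 and minus on N4. `C[C:8]#[C:3]C(F)F` has its triple bond between C3 and C8, and neither of these two carbons carries a hydrogen.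

Which ends of the two molecules meet? C5 meets C3, the carbon with the difluoromethyl group, and N4 meets C8, the carbon with the methyl group. Two new bonds form: C5-C3 and N4-C8.

What becomes of the two triple bonds? C5-N1 and C3-C8, each triple as drawn in the reactants, stand as ring bonds in the product.

What is new in `C[c:8]1[c:3](C(F)F)[c:5](Cl)[n:1][n:4]1-c1ccccc1`? A five-membered ring runs through C5, C3, C8, N4 and N1, and the formal charges are gone. C5 now bears C3 beside its chlorine, and N4 bears C8 beside its phenyl ring.

Geometries from B3LYP-D3(BJ)/def2-SVP; on them electronic energies in the gas phase, barriers from the complex of the two partners. From B3LYP-D3(BJ)/def2-SVP to ωB97M-V/def2-TZVP this step's barrier goes from 8.9 kcal/mol to 10.4 kcal/mol: by +1.5 kcal/mol. Eight of ten of the 121 steps of its class computed alike show a move between +0.7 kcal/mol and +2.5 kcal/mol, with a median of +1.7 kcal/mol: this step lies inside that span. The ωB97M-V/def2-TZVP barrier of a next step computed alike is estimated from its B3LYP-D3(BJ)/def2-SVP barrier by adding the class's median, and 1.0 kcal/mol is the allowance: eight of ten or more of the counted steps lay inside. Taken as it is, this step's barrier at B3LYP-D3(BJ)/def2-SVP misses the one at ωB97M-V/def2-TZVP by 1.5 kcal/mol; the median puts the sum at 10.6 kcal/mol, a distance of 0.2 kcal/mol: within the allowance. This step is one of the 121 steps counted.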